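`C[S@:4]([CH2:1][CH:8]=[CH2:3])=[N:7]S(=O)(=O)C(F)(F)F`

We have C3-N7 to form and C1-S4 to break, and we write the step out as `C[S@:4]([CH2:1][CH:8]=[CH2:3])=[N:7]S(=O)(=O)C(F)(F)F>>C[S:4][N:7](S(=O)(=O)C(F)(F)F)[CH2:3][CH:8]=[CH2:1]`. Let us read the left side slowly. S4 carries the methyl group, C1 and N7, and N7 carries the trifluoromethylsulfonyl group. C1 is a methylene end joined to C8, and C8 is drawn double to C3, the other methylene end. On the right side, N7 holds C3, and S4 still holds the methyl group and N7. So C8-C1 rises to a double bond, and C3-C8 drops to a single bond. As drawn, from left to right, this step is a [2,3] rearrangement of an allyl sulfilimine to an N-allyl sulfenamide.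

Our saddle point and the minima on both sides are optimised at B3LYP-D3(BJ)/def2-SVP, and every other level we bring to the board is a single point on those geometries. How high is the barrier at the geometry's own level, what is the reaction energy there, and how far do both numbers differ once we change the level? We fix the convention now: the level is B3LYP-D3(BJ)/def2-SVP in the gas phase, the energies are given in electronic energy and a barrier is counted from the reactant at its lowest located minimum, unless something else is named. The calculation gives an 11.5 kcal/mol barrier above the reactant at its lowest located minimum, in electronic energy at B3LYP-D3(BJ)/def2-SVP in the gas phase. Across the whole step we note a reaction energy of -23.5 kcal/mol between the reactant and the product, each at its lowest located minimum, in electronic energy at B3LYP-D3(BJ)/def2-SVP in the gas phase.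

Now we keep those geometries and turn to B3LYP/6-31G(d). Its single points give an 11.8 kcal/mol barrier above the reactant at its lowest located minimum, in electronic energy at B3LYP/6-31G(d)//B3LYP-D3(BJ)/def2-SVP in the gas phase. For the step as a whole we write a reaction energy of -23.7 kcal/mol between the reactant and the product, each at its lowest located minimum, in electronic energy at B3LYP/6-31G(d)//B3LYP-D3(BJ)/def2-SVP in the gas phase. Going from B3LYP-D3(BJ)/def2-SVP to B3LYP/6-31G(d)//B3LYP-D3(BJ)/def2-SVP, in electronic energy in the gas phase, moves the barrier, counted from the reactant at its lowest located minimum, by 0.3 kcal/mol: the two values count as about the same.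

Next comes ωB97X-D/def2-SVP, whose name carries the same basis set as the geometry's own level. What does the saddle point cost there? On the board goes a 17.7 kcal/mol barrier above the reactant at its lowest located minimum, in electronic energy at ωB97X-D/def2-SVP//B3LYP-D3(BJ)/def2-SVP in the gas phase. Beside it stands a reaction energy of -26.5 kcal/mol between the reactant and the product, each at its lowest located minimum, in electronic energy at ωB97X-D/def2-SVP//B3LYP-D3(BJ)/def2-SVP in the gas phase. Going from B3LYP-D3(BJ)/def2-SVP to ωB97X-D/def2-SVP//B3LYP-D3(BJ)/def2-SVP, in electronic energy in the gas phase, raises the barrier, counted from the reactant at its lowest located minimum, by 6.2 kcal/mol.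

One name remains on our list. Which two numbers does it add to the columns? The barrier column takes a 21.3 kcal/mol barrier above the reactant at its lowest located minimum, in electronic energy at ωB97M-V/def2-TZVP//B3LYP-D3(BJ)/def2-SVP in the gas phase. The other column takes a reaction energy of -16.1 kcal/mol between the reactant and the product, each at its lowest located minimum, in electronic energy at ωB97M-V/def2-TZVP//B3LYP-D3(BJ)/def2-SVP in the gas phase. Going from B3LYP-D3(BJ)/def2-SVP to ωB97M-V/def2-TZVP//B3LYP-D3(BJ)/def2-SVP, in electronic energy in the gas phase, raises the barrier, counted from the reactant at its lowest located minimum, by 9.8 kcal/mol.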